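Trust nothing until the atoms have been read. Start at the reactant end of the path, with the two partners as drawn: `FC(F)[C:5]#[N+:7][N-:4]c1ccccc1.C1C[C:8](=[O:3])C1>>FC(F)[C:5]1=[N:7][N:4](c2ccccc2)[C:8]2(CCC2)[O:3]1`. The step drawn here, read from left to right, is a 1,3-dipolar cycloaddition of a nitrile imine to a carbonyl group. A name proves nothing; go to the structures.

In `FC(F)[C:5]#[N+:7][N-:4]c1ccccc1`, C5 carries the difluoromethyl group and is drawn triply bonded to N7, which bears a formal positive charge. N7 is joined to N4, which bears a formal negative charge and a phenyl ring. In `C1C[C:8](=[O:3])C1`, C8 belongs to a four-membered ring and is drawn doubly bonded to O3.

Now the right-hand side. Two bonds form, C5-O3 and N4-C8, so a five-membered ring closes, made of C5, N7, N4, C8 and O3. C8 is then shared between that ring and the four-membered ring. C5-N7 is drawn double on this side, and O3-C8 drops to a single bond. The phenyl ring stays on N4, and the difluoromethyl group stays on C5.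

A sceptic wants the terms of every number settled in advance. Unless something else is named, barriers are counted from the complex of the two partners and given in electronic energy, in the gas phase, at B3LYP-D3(BJ)/def2-SVP. For the bonds, the charges are IAO charges and the bond orders are of Wiberg's kind, in the IAO basis.

Begin with the atoms of the two new bonds. How far apart do C5 and O3 stand, and N4 and C8, at the opening of the stretch? 1% into the stretch of the path in which the bonds change, the electronic energy at B3LYP-D3(BJ)/def2-SVP in the gas phase stands at 11.0 kcal/mol above the complex of the two partners; C5-O3 is 2.41 Å long (bond order 0.05), N4-C8 is 2.58 Å long (0.06).

Energy is the next thing to test. How high is the barrier that the partners must cross? The calculation finds a barrier that comes to 17.2 kcal/mol above the complex of the two partners, in electronic energy at B3LYP-D3(BJ)/def2-SVP in the gas phase, and a second level gives a barrier that comes to 17.2 kcal/mol above the complex of the two partners, in electronic energy at ωB97M-V/def2-TZVP//B3LYP-D3(BJ)/def2-SVP in the gas phase.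

Where on the path does that barrier stand? The transition state comes at 37% of the stretch of the path in which the bonds change. How far have the forming bonds C5-O3 and N4-C8 come there? The two forming bonds have made 27% of their change in bond order at the transition state, on average: by that measure (under 40% early, over 60% late) it is early; where it lies on the way, in per cent of the stretch, is another measure. Along the path the bonds change in one stage.

Then go back to the same four atoms. What separates C5 from O3, and N4 from C8, at the close of the stretch? 100% into the stretch of the path in which the bonds change, the electronic energy at B3LYP-D3(BJ)/def2-SVP in the gas phase stands at 25.3 kcal/mol below the complex of the two partners; C5-O3 is 1.38 Å long (bond order 1.01), N4-C8 is 1.57 Å long (0.90). At 100% of that stretch the path is not yet at its end: the energy there lies 10.7 kcal/mol above the minimum at the product end of the path. The step has a reaction energy that comes to -36.0 kcal/mol between the minima at the two ends of the path, in electronic energy at B3LYP-D3(BJ)/def2-SVP in the gas phase.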